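The bonds to be made and broken carry their atom labels in `COC(=O)c1ccc([C:10]2=[CH:2][C:5](=[O:9])[C:6](=[O:3])[N:4]2C)cc1>>COC(=O)c1ccc(/[C:10]([CH:2]=[C:5]=[O:9])=[N:4]\C)cc1.[C-:6]#[O+:3]`. As drawn, from left to right, this step is a loss of carbon monoxide from a pyrrole-2,3-dione to an imidoylketene. The reactant is built on a five-membered ring of C10, C2, C5, C6 and N4. A double bond joins C10 to C2, and C2 bears a hydrogen atom. C5 and C6 are adjacent carbonyl carbons: C5 bears O9 as a ketone carbon, while C6 bears O3 and is also bonded to N4, which makes an amide linkage within the ring. N4 closes the ring at C10 and carries a methyl group. C10 carries a benzene ring, and the position opposite on that benzene ring holds the ester group, a methoxy group on a carbonyl carbon. Two bonds break, N4-C6 and C6-C5, and both belong to C6. Among the labelled atoms, no pair that is unbonded in the reactant is bonded in the products, so the list of bonds made consists of changes in bond order between neighbours. C6 departs with O3 as its one partner, and C6-O3 rises to a triple bond; the drawn diatomic product has a formal negative charge on C6 and a formal positive charge on O3. The five-membered ring is gone from the organic product, which is an open chain. In that chain, N4-C10 rises to a double bond, C2-C10 drops to a single bond, and C5-C2 rises to a double bond, so that C5 now stands between two double bonds, one to C2 and one to O9. The methyl group stays on N4, the hydrogen atom on C2, and the benzene ring with its ester group on C10. B3LYP-D3(BJ)/def2-SVP for energies, geometries and harmonic frequencies alike, an ideal gas at 298.15 K and 1 atm; in this class one molecule passes through the saddle point, and barriers count from the reactant at its lowest located minimum. The Gibbs free energy of activation is the electronic barrier plus the changes in zero-point energy and thermal enthalpy, plus the entropy term, which is minus the temperature times the change in entropy. The barrier goes from 45.2 kcal/mol in electronic energy to 40.3 kcal/mol in free energy: by -4.9 kcal/mol. One molecule keeps its translation and nearly all its rotation: the entropy term alone comes to -2.2 kcal/mol. Four in five of 176 counted reactions of the class show a correction from -5.5 kcal/mol to -4.2 kcal/mol, median -4.8 kcal/mol; here it lies inside that range. Taking 4.8 kcal/mol off the electronic barrier of each of these reactions gave the one in free energy to within 0.7 kcal/mol in at least four cases in five: the margin to keep. Here: 45.2 kcal/mol less 4.8 kcal/mol leaves 40.4 kcal/mol, against 40.3 kcal/mol computed: 0.1 kcal/mol apart, inside the margin.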